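Which number is "the barrier" of this step, when several different ones can be quoted for one and the same saddle point?

Let us start with the molecule and leave the numbers for a moment. Here is the step as drawn: `COC(C[C@:3](C)([CH3:6])[Se@:1](C)=[O:9])OC>>COC(C[C:3](C)=[CH2:6])OC.C[Se:1][OH:9]`. The selenium atom Se1 carries a methyl group and the oxygen O9, and it is bonded to the carbon C3. Besides selenium, C3 carries a methyl group, the methyl carbon C6 with its hydrogen H6, and a methylene group that leads on to a carbon with two methoxy groups. The right-hand side holds two molecules. In one, C3 and C6 are joined by a double bond. In the other, O9 sits between Se1 and H6. So H6-O9 forms, H6-C6 breaks, C3-Se1 breaks, Se1-O9 drops from a double to a single bond, and C6-C3 gains double-bond character.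

The step drawn here, read from left to right, is a selenoxide syn elimination.

Two questions are open now. How high does the saddle point of this step stand above its reactant? And how far does that height depend on the method that evaluates the energy?

A height needs a convention, and we fix ours here: unless something else is named, an energy here is an electronic energy at ωB97M-V/def2-TZVP on geometries from B3LYP-D3(BJ)/def2-SVP in the gas phase and a barrier is counted from the reactant at its lowest located minimum. For this step the calculation arrives at a barrier of 26.5 kcal/mol at ωB97M-V/def2-TZVP//B3LYP-D3(BJ)/def2-SVP in the gas phase, in electronic energy, above the reactant at its lowest located minimum.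

Now keep the geometries as they are and vary the method alone. One set of structures, the saddle point and the minima on both sides as optimised at B3LYP-D3(BJ)/def2-SVP, gives a barrier in electronic energy above the reactant at its lowest located minimum in the gas phase of 19.5 kcal/mol at B3LYP-D3(BJ)/def2-SVP, 20.8 kcal/mol at B3LYP/6-31G(d), 21.0 kcal/mol at B3LYP-D3(BJ)/def2-TZVP, 25.6 kcal/mol at M06-2X/def2-TZVP and 26.5 kcal/mol at ωB97M-V/def2-TZVP.

You can also state these as differences, each measured from the method that produced the geometries. Take the first comparison: set against B3LYP-D3(BJ)/def2-SVP, B3LYP/6-31G(d)//B3LYP-D3(BJ)/def2-SVP raises the barrier, counted from the reactant at its lowest located minimum, by 1.3 kcal/mol; both barriers are in electronic energy in the gas phase. The second has the same form: set against B3LYP-D3(BJ)/def2-SVP, B3LYP-D3(BJ)/def2-TZVP//B3LYP-D3(BJ)/def2-SVP raises the barrier, counted from the reactant at its lowest located minimum, by 1.5 kcal/mol; both barriers are in electronic energy in the gas phase. The third completes the set: set against B3LYP-D3(BJ)/def2-SVP, M06-2X/def2-TZVP//B3LYP-D3(BJ)/def2-SVP raises the barrier, counted from the reactant at its lowest located minimum, by 6.1 kcal/mol; both barriers are in electronic energy in the gas phase.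

And where does the step lead, on the far side of the saddle point? The path ends with a -9.5 kcal/mol reaction energy at B3LYP-D3(BJ)/def2-SVP in the gas phase, in electronic energy, between the minima at the two ends of the path. The same minima show a -6.4 kcal/mol reaction energy at ωB97M-V/def2-TZVP//B3LYP-D3(BJ)/def2-SVP in the gas phase, in electronic energy, between the minima at the two ends of the path.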